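Read from the structure as drawn, `C[C:1](=O)[NH:3][C:7](C)(N)[NH2:5]` is an acetyl group bound through its carbonyl carbon C1 to the nitrogen N3, which bears one hydrogen and is in turn bound to the carbon C7. That carbon carries four substituents: N3, a methyl group, the amino nitrogen N5, and a further amino group that takes no part in the step. C1 itself holds a methyl group and the carbonyl oxygen. The products are `[H]/[N:3]=[C:7](/C)N` and `C[C:1](=O)[NH2:5]`, and the whole change reads `C[C:1](=O)[NH:3][C:7](C)(N)[NH2:5]>>[H]/[N:3]=[C:7](/C)N.C[C:1](=O)[NH2:5]`.

Comparing the two sides shows what has to happen. The acetyl group passes from one nitrogen to the other: C1-N5 forms and C1-N3 breaks. The amino nitrogen leaves its carbon, so N5-C7 breaks, and C7-N3 rises to a double bond. At the saddle point the reacting atoms C1, N3, C7 and N5 form a ring of four atoms. The saddle point and the minima on both sides of it were optimised at B3LYP-D3(BJ)/def2-SVP in the gas phase; every other level treated below is a single point on those structures.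

Two questions are then open. How high is the barrier for this exchange of partners around the four reacting atoms? And how much does the answer depend on the level at which the energy is evaluated? A convention is needed at this point: energies are given in electronic energy at B3LYP-D3(BJ)/def2-SVP in the gas phase, unless something else is named, and a barrier is counted from the minimum at the reactant end of the path.

For the barrier, on the geometries optimised at B3LYP-D3(BJ)/def2-SVP, the saddle point's and those of the minima on both sides, the barrier in electronic energy above the minimum at the reactant end of the path in the gas phase comes to 56.0 kcal/mol at B3LYP-D3(BJ)/def2-SVP, 56.6 kcal/mol at B3LYP/def2-SVP and 58.7 kcal/mol at M06-2X/def2-TZVP.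

The reaction energies form a separate matter. At the level of the geometry the step has a reaction energy of 3.0 kcal/mol in electronic energy between the minima at the two ends of the path at B3LYP-D3(BJ)/def2-SVP in the gas phase. The single points yield a reaction energy of 1.1 kcal/mol in electronic energy between the minima at the two ends of the path at B3LYP/def2-SVP//B3LYP-D3(BJ)/def2-SVP in the gas phase, and then a reaction energy of 5.5 kcal/mol in electronic energy between the minima at the two ends of the path at M06-2X/def2-TZVP//B3LYP-D3(BJ)/def2-SVP in the gas phase.

What remains is the shift of the barrier against the level of the geometry, taken in the same order of levels. For the first of the single points, going from B3LYP-D3(BJ)/def2-SVP to B3LYP/def2-SVP//B3LYP-D3(BJ)/def2-SVP, in electronic energy in the gas phase, moves the barrier, counted from the minimum at the reactant end of the path, by 0.5 kcal/mol, which counts as about the same. For the second, going from B3LYP-D3(BJ)/def2-SVP to M06-2X/def2-TZVP//B3LYP-D3(BJ)/def2-SVP, in electronic energy in the gas phase, raises the barrier, counted from the minimum at the reactant end of the path, by 2.7 kcal/mol.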